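`C[S@:5](=O)[O:7][CH2:8][C:4]#[C:1]C1CCCC1`

The bond to make is C1-S5 and the bond to break is C8-O7, in this reaction: `C[S@:5](=O)[O:7][CH2:8][C:4]#[C:1]C1CCCC1>>C[S@:5](=O)(=[O:7])[C:1](C1CCCC1)=[C:4]=[CH2:8]`. The step drawn here, read from left to right, is a [2,3] rearrangement of a propargyl sulfinate to an allenyl sulfone. In the reactant, S5 carries a methyl group, one doubly bonded oxygen and the singly bonded O7. O7 is joined to the methylene carbon C8, C8 is joined to C4, and C4 is tied by a triple bond to C1, which bears a cyclopentyl ring. The new bond ties S5 to that ring-bearing alkyne carbon. C1-C4 drops to a double bond, C4-C8 rises to a double bond, and O7-S5 rises to a double bond. In the product, S5 has two doubly bonded oxygens beside its methyl group. C1 holds the sulfur and the cyclopentyl ring at one end of the allene, and C8 is a bare methylene end at the other. At the saddle point the reacting atoms S5, O7, C8, C4 and C1 form a ring of five atoms. Every barrier is taken from the reactant at its lowest located minimum; all barriers rest on electronic energies from B3LYP-D3(BJ)/def2-SVP; the structures are the gas-phase ones throughout, and a solvent model is laid on them in single-point calculations. From the gas phase to a conductor-like polarizable continuum model of toluene this step's barrier goes from 33.6 kcal/mol to 32.6 kcal/mol: a change of -1.0 kcal/mol. With 79 steps of this class counted, the median of the shifts is -1.0 kcal/mol, and -1.6 kcal/mol to -0.7 kcal/mol is the span of eight in ten; this step is one of the counted; it lies within that span. As for a further step of this class, the class's rule gives that step's barrier in the conductor-like model of toluene as the one in the gas phase less 1.0 kcal/mol; the margin on that is 0.6 kcal/mol, the farthest that the span runs from its median; the margin is on the shift alone, not on how true the continuum model is; with 0.6 kcal/mol of margin on 1.0 kcal/mol, eight cases of ten share the sign of the shift, while its size runs from -1.6 kcal/mol to -0.7 kcal/mol. Put to this step, the rule gives 33.6 kcal/mol less 1.0 kcal/mol, or 32.6 kcal/mol: to the tenth the barrier computed in the conductor-like model of toluene; with nothing taken off the gap would be 1.0 kcal/mol.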